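`N/[N:4]=[C:5](O)/[CH:3]=[CH:9]\N`

Four atoms carry all the change in this step, and at the saddle point the reacting atoms N4, C5, C3 and C9 form a ring of four atoms. The starting material `N/[N:4]=[C:5](O)/[CH:3]=[CH:9]\N` is an open chain. N4 is double-bonded to C5, and C5 also carries the hydroxyl group. C5 is joined to C3, and C3 is double-bonded to C9, which bears an amino group. N4 has an amino group of its own.

The product `N[N:4]1[C@:5]2(O)[C@H:3]1[C@@H:9]2N` is bicyclic. C5-C9 forms and C3-N4 forms. C3-C9 drops to a single bond, and C5-N4 drops to a single bond. The bond between C5 and C3 stays where it was and is now shared by two rings of three atoms each: one holds the nitrogen, the other is all carbon.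

For anyone planning around such a closure, the question is how high the climb to that saddle point is. A second question comes with it: how much does the answer move when the same structures are evaluated at another level? The saddle point and the minima on both sides of it were optimised at B3LYP-D3(BJ)/def2-SVP, and the other two levels are single points on those structures.

Before any energy, the convention: energies are given in electronic energy at B3LYP-D3(BJ)/def2-SVP in the gas phase, unless something else is named, and a barrier is counted from the minimum at the reactant end of the path.

The shifts come ahead of the barriers. For the level closest in name to the geometry's own, going from B3LYP-D3(BJ)/def2-SVP to B3LYP/def2-SVP//B3LYP-D3(BJ)/def2-SVP, in electronic energy in the gas phase, moves the barrier, counted from the minimum at the reactant end of the path, by 0.3 kcal/mol, which counts as about the same. For the remaining level, going from B3LYP-D3(BJ)/def2-SVP to ωB97M-V/def2-TZVP//B3LYP-D3(BJ)/def2-SVP, in electronic energy in the gas phase, lowers the barrier, counted from the minimum at the reactant end of the path, by 4.4 kcal/mol.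

Now the barriers themselves, in the same order of levels. At the geometry's own level the ring closure faces a 94.1 kcal/mol barrier in electronic energy above the minimum at the reactant end of the path at B3LYP-D3(BJ)/def2-SVP in the gas phase. The next level in line assigns the step a 93.8 kcal/mol barrier in electronic energy above the minimum at the reactant end of the path at B3LYP/def2-SVP//B3LYP-D3(BJ)/def2-SVP in the gas phase. The third level yields an 89.7 kcal/mol barrier in electronic energy above the minimum at the reactant end of the path at ωB97M-V/def2-TZVP//B3LYP-D3(BJ)/def2-SVP in the gas phase.

What does the bicyclic product cost relative to the open chain? The optimised end points are separated by a reaction energy of 75.2 kcal/mol in electronic energy between the minima at the two ends of the path at B3LYP-D3(BJ)/def2-SVP in the gas phase. The second level returns a reaction energy of 74.7 kcal/mol in electronic energy between the minima at the two ends of the path at B3LYP/def2-SVP//B3LYP-D3(BJ)/def2-SVP in the gas phase. The third level comes to a reaction energy of 67.4 kcal/mol in electronic energy between the minima at the two ends of the path at ωB97M-V/def2-TZVP//B3LYP-D3(BJ)/def2-SVP in the gas phase.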